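`CCOC(=O)[N-:8]/[N+:4](C)=[N:9]/C.Cl[C:5]#[CH:3]>>CCOC(=O)[N:8]1[N:4](C)[N:9](C)[C:5](Cl)=[CH:3]1`

`C/[N:9]=[N+:4](\C)[N-:8]c1c(F)c(F)c(F)c(F)c1F.Cl[C:5]#[CH:3]>>C[N:9]1[N:4](C)[N:8](c2c(F)c(F)c(F)c(F)c2F)[CH:3]=[C:5]1Cl`

The two reactions drawn here belong to one class: read from left to right, each is a 1,3-dipolar cycloaddition of an azimine to an alkyne.

The two azimines differ at a single position, the group on N8: an ethoxycarbonyl group in the ethoxycarbonyl member and a pentafluorophenyl group in the pentafluorophenyl member. In the ethoxycarbonyl member, the carbonyl carbon of the ester is the atom bonded to N8. In the pentafluorophenyl member, that atom is a carbon of a benzene ring whose other five carbons each carry fluorine. The rest of each azimine is the same: a chain of three nitrogen atoms, N8, N4 and N9, drawn with a formal negative charge on N8, a formal positive charge on N4, a double bond between N4 and N9, and a methyl group on each of N4 and N9. The partner in both reactions is chloroacetylene, whose C5 bears chlorine and whose C3 bears hydrogen. Two bonds form in each reaction: N9-C5 joins one end of the nitrogen chain to the chlorine-bearing carbon, and N8-C3 joins the other end to the hydrogen-bearing carbon. N9-N4 drops to a single bond, and the C5-C3 triple bond becomes a double bond. The changed group therefore sits directly on an atom that receives a new bond. Each product is a neutral ring of five atoms, N8, N4, N9, C5 and C3, with the group on N8, methyl groups on N4 and N9, and chlorine on C5.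

For either member a barrier is the height above the separated molecules; the level B3LYP-D3(BJ)/def2-SVP and the gas phase apply to every barrier here; which barrier is the lower is said only for gaps over 1.0 kcal/mol; the geometries come from B3LYP-D3(BJ)/def2-SVP for both kinds of energy, the harmonic frequencies from the same level; 298.15 K and 1 atm, ideal gas, are the conditions of the free energies; two freely moving molecules have become one body at the saddle point, which trades translation and rotation for vibration, and the free energy counts this trade where the electronic energy does not.

The ethoxycarbonyl member's barrier stands at 4.8 kcal/mol and the pentafluorophenyl member's at 9.4 kcal/mol in electronic energy; the gap is 4.6 kcal/mol, and the lower barrier is the ethoxycarbonyl member's.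

In free energy the barrier is 17.4 kcal/mol for the ethoxycarbonyl member and 22.1 kcal/mol for the pentafluorophenyl member, a gap of 4.7 kcal/mol with the ethoxycarbonyl member as the lower.

With the change of the kind of energy the ethoxycarbonyl member's barrier moves by +12.6 kcal/mol and the pentafluorophenyl member's by +12.7 kcal/mol: the gap (the pentafluorophenyl member's barrier less the ethoxycarbonyl member's) goes from +4.6 kcal/mol to +4.7 kcal/mol and so moves by 0.1 kcal/mol.

Taking the counted pairs of the class together, 532 pairs of 359 reactions, a single barrier moves by a median of 13.1 kcal/mol, the gap of a pair by a median of 0.5 kcal/mol, signs left aside; eight of ten gaps stay within 1.0 kcal/mol; 355 of the pairs have a gap that is called in electronic energy: in free energy the order is kept in 315 of these, turned round in 1 and too close to call in 39; this pair is one of those counted.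

Where a further pair of the class comes in, the gap in free energy is usually found within 1.0 kcal/mol of the gap in electronic energy; against a gap's 0.5 kcal/mol, a barrier's own median move is 13.1 kcal/mol: twice as much or more; what is counted is what the change of the kind of energy does to a pair's gap, not the error of the harmonic treatment.

This pair's own move of the gap, 0.1 kcal/mol, lies within the 1.0 kcal/mol that covers eight cases of ten; and the order stands: the lower barrier is the ethoxycarbonyl member's in electronic energy and in free energy.

How often such an estimate holds was counted on some computed cases of the class; for further cases it may hold less often.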